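`C[C@H:8]1[C:5](=O)[CH:6]=[C:1]1OC(F)(F)F`

How far has C5-C8 stretched when this ring reaches the top of its path, and what does that climb cost? I write the step down. `C[C@H:8]1[C:5](=O)[CH:6]=[C:1]1OC(F)(F)F>>C/[CH:8]=[C:1](\OC(F)(F)F)[CH:6]=[C:5]=O` The step drawn here, read from left to right, is an electrocyclic ring opening of a cyclobutenone to a vinylketene.

I begin on the left. The structure has a four-membered ring. The ring runs C1, C6, C5, C8 and closes back on C1. C5 carries the carbonyl oxygen. C8 carries a methyl group and a hydrogen. C1 carries the trifluoromethoxy group and is drawn double to C6.

Now the right side. The chain runs C8, C1, C6, C5, and C5 keeps its oxygen. The methyl group stays on C8. The trifluoromethoxy group stays on C1. I compare the two drawings bond by bond. C5-C8 breaks. No new bond forms between two atoms. C5-C6 rises to a double bond. C1-C8 rises to a double bond. C6-C1 drops to a single bond. That is my list of four bonds to watch.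

Before I follow them, I fix my terms: by bond order is meant the Wiberg bond order in the IAO basis, by charge the IAO charge, at B3LYP-D3(BJ)/def2-SVP. How far has each bond moved at the saddle point? Where does that point lie between the two ends? What happens to the charge on the two carbons that part?

I take the saddle point now. The calculation finds a single imaginary frequency of 498i cm-1. The bond that breaks starts with C5-C8 at 1.57 Å at the reactant end of the path and stands with C5-C8 at 2.10 Å at the transition state. I turn to its bond order. C5-C8 has made 56% of its change in bond order, with a bond order of 0.42 for C5-C8. The other three bonds on my list show a bond order of 1.34 for C5-C6, a bond order of 1.29 for C1-C8 and a bond order of 1.35 for C6-C1. I place the point on the path. This is a central transition state. I check the shape of the whole path too: the path runs in one stage.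

Next, the two carbons that part. The computed charges are 0.38 e on C5 at the reactant end of the path and 0.40 e on C5 at the transition state. For the other carbon I have -0.15 e on C8 at the reactant end of the path and -0.22 e on C8 at the transition state.

Now the cost. Unless something else is named, an energy here is an electronic energy at M06-2X/def2-TZVP on geometries from B3LYP-D3(BJ)/def2-SVP in the gas phase and a barrier is counted from the minimum at the reactant end of the path. The climb to the saddle point comes out as a barrier that comes to 25.3 kcal/mol in electronic energy above the minimum at the reactant end of the path at M06-2X/def2-TZVP//B3LYP-D3(BJ)/def2-SVP in the gas phase. Where does the step end? I finish with a reaction energy that comes to -0.5 kcal/mol in electronic energy between the minima at the two ends of the path at M06-2X/def2-TZVP//B3LYP-D3(BJ)/def2-SVP in the gas phase.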